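I start with the frontier orbitals of the two molecules in this step: `CC(=O)O/[CH:7]=[CH:3]/[CH:4]=[CH:9]/C.FC(F)(F)[CH:2]=[O:5]>>CC(=O)O[C@@H:7]1[CH:3]=[CH:4][C@H:9](C)[C@@H:2](C(F)(F)F)[O:5]1`. Here partner A is `C/[CH:9]=[CH:4]/[CH:3]=[CH:7]/OC(C)=O`, which bears C3, C4, C7 and C9, and partner B is `[O:5]=[CH:2]C(F)(F)F`, which bears C2 and O5. The step drawn here, read from left to right, is a hetero-Diels-Alder reaction of a diene with a heterodienophile.

For partner A, the calculation places the HOMO of partner A at -6.0 eV at B3LYP-D3(BJ)/def2-SVP and the LUMO of partner A at -1.0 eV at B3LYP-D3(BJ)/def2-SVP. Partner B has the HOMO of partner B at -8.3 eV at B3LYP-D3(BJ)/def2-SVP and the LUMO of partner B at -2.2 eV at B3LYP-D3(BJ)/def2-SVP. Which filled orbital lies closer to the empty orbital on the other molecule? Pairing them off across the two partners, the gap from the HOMO of partner A to the LUMO of partner B at B3LYP-D3(BJ)/def2-SVP, 3.8 eV, is smaller than the gap from the HOMO of partner B to the LUMO of partner A at B3LYP-D3(BJ)/def2-SVP, 7.3 eV.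

Now to the drawing. Two bonds form: C9-C2 and C7-O5. The product ring has six atoms: O5, C2, C9, C4, C3 and C7. In that ring, C4-C3 rises to a double bond, and C3-C7, C9-C4 and C2-O5 each drop to a single bond. C9 carries the methyl group, C2 the trifluoromethyl group and C7 the acetoxy group. With a different group on each of these three carbons, what does the transition state look like?

This transition state is the exo form, and its reacting atoms make a ring of six. How long are the new contacts there? The optimised structure has lengths of 2.11 Å for C9-C2 and 2.07 Å for C7-O5 at the transition state. For comparison, the path ends with C9-C2 measuring 1.54 Å at the product end of the path and C7-O5 measuring 1.41 Å.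

Bond orders are Wiberg bond orders in the IAO basis and charges are IAO charges, at B3LYP-D3(BJ)/def2-SVP. How far has each new bond come? C9-C2 has made 43% of its change in bond order at the transition state, and C7-O5 has made 29% of its change in bond order. Where does that place the saddle point between the two ends? On average the two forming bonds stand at 36% of their change in bond order, and the transition state is early. Does the change come in one go, or in parts? Along the path the bonds change in one stage.

Which partner gives electrons on the way up? Partner A has given up 0.30 e of charge at the transition state, and partner B has taken up 0.30 e of charge at the transition state. The oxygen O5 carries -0.33 e on O5 at the reactant end of the path and -0.45 e on O5 at the transition state.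

That leaves two practical questions: how high is the climb, and where does the step end? What follows is electronic energy at ωB97M-V/def2-TZVP on geometries from B3LYP-D3(BJ)/def2-SVP in the gas phase, with each barrier counted from the separated molecules, wherever nothing else is named. The calculation puts the climb at a 15.2 kcal/mol barrier above the separated molecules, in electronic energy at ωB97M-V/def2-TZVP//B3LYP-D3(BJ)/def2-SVP in the gas phase. For the finish, it gives a reaction energy that comes to -38.8 kcal/mol between the separate, relaxed molecules of the two sides, in electronic energy at ωB97M-V/def2-TZVP//B3LYP-D3(BJ)/def2-SVP in the gas phase.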